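`COc1cs[c:4]([N:5]=[N+:2]=[N-:1])[n:9]1`

The azide group sits on C4 of a thiazole ring, and the ring nitrogen N9 stands right beside it, as the drawing shows: `COc1cs[c:4]([N:5]=[N+:2]=[N-:1])[n:9]1>>COc1cs[c:4]2[n:5][n:2][n:1][n:9]12`. The step drawn here, read from left to right, is an azide-tetrazole ring closure.

On the left stands `COc1cs[c:4]([N:5]=[N+:2]=[N-:1])[n:9]1`, with a single five-membered ring of sulfur, nitrogen and three carbons. C4 lies between the sulfur and N9. It carries the azide chain, with N5 attached to the ring, N2 in the middle with a formal plus charge, and N1 at the free end with a formal minus charge. On its other side N9 is bonded to a ring carbon bearing a methoxy group, and the remaining ring carbon carries one hydrogen and links to the sulfur.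

On the right stands `COc1cs[c:4]2[n:5][n:2][n:1][n:9]12`, a neutral bicycle of two five-membered rings sharing one edge. One ring is a thiazole, and the other is a tetrazole of four nitrogens and one carbon. The shared edge is C4-N9. The one new bond is N9-N1, which joins the free end of the azide chain to the ring nitrogen. No bond between two atoms is gone. C4-N9 and N5-N2 drop to single bonds, and C4-N5 gains double-bond character. N9 now has three bonds, to C4, to the methoxy-bearing carbon and to N1.

Reaction energies are differences between the reactant and the product, each at its lowest located minimum; the comparison is of electronic energies in the gas phase; one set of geometries, optimised at B3LYP-D3(BJ)/def2-SVP, serves both levels. The reaction energy of this step is 10.0 kcal/mol at B3LYP-D3(BJ)/def2-SVP, 3.0 kcal/mol at ωB97M-V/def2-TZVP; that is a shift of -7.0 kcal/mol. Over 401 counted steps of this class, the shift has its median at -5.7 kcal/mol; -6.2 kcal/mol to -5.1 kcal/mol holds eight of ten; this step, one of those counted, lies under that span. For a further step in this class, the class's rule gives its reaction energy at ωB97M-V/def2-TZVP as the one at B3LYP-D3(BJ)/def2-SVP less 5.7 kcal/mol; the margin is 0.6 kcal/mol, as far as that span reaches from the median; that margin is on the change of level alone. For this step the rule yields 10.0 kcal/mol less 5.7 kcal/mol, that is 4.3 kcal/mol; at ωB97M-V/def2-TZVP the calculation gives 3.0 kcal/mol; 1.3 kcal/mol apart, outside the margin.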